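Study notes, one pair, one swapped group. The reaction as drawn, for the (methoxycarbonyl)methyl member: `COC(=O)C[C:6]#[N+:7][S-:1].C[C:4](C)=[N:2]C(F)(F)F>>COC(=O)C[C:6]1=[N:7][S:1][C:4](C)(C)[N:2]1C(F)(F)F`. Reading the labels off, the chain runs C6, N7, S1, with a formal plus on N7 and a formal minus on S1. The partner is `C[C:4](C)=[N:2]C(F)(F)F`, with two methyl groups on C4 and a trifluoromethyl group on N2. Two bonds form, C6-N2 and S1-C4. C6-N7 is drawn triple on the left and double on the right, and N2-C4 drops to a single bond. The product `COC(=O)CC1=NSC(C)(C)N1C(F)(F)F` has a five-membered ring.

The other member starts from `[S-:1][N+:7]#[C:6]C1OCCO1`: the partner stays, and a 1,3-dioxolan-2-yl group stands on C6 where the (methoxycarbonyl)methyl group stood. So the change sits directly on an atom that gains a bond, C6, and two bonds along the chain from S1, the other end. In the one member the ester group stands one carbon out from C6; in the other, the ring carbon between the two oxygens is bonded to C6 directly.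

Open questions. What does the swap do to the barrier? Does the bond at C6 differ at the transition state, or the one at the far end, or both? How evenly do the two new bonds come in? Where does the step end?

Convention for what comes: energies are given in electronic energy at ωB97M-V/def2-TZVP//B3LYP-D3(BJ)/def2-SVP in the gas phase and a barrier is counted from the separated molecules, unless something else is named. In the calculation, going from the 1,3-dioxolan-2-yl member to the (methoxycarbonyl)methyl member lowers the barrier in electronic energy above the separated molecules at ωB97M-V/def2-TZVP//B3LYP-D3(BJ)/def2-SVP in the gas phase by 1.3 kcal/mol, from 3.3 kcal/mol to 2.0 kcal/mol.

Next the two transition states, one bond at a time. Start at the substituted carbon, with the new bond on C6. In the optimised structures, C6-N2 at the transition state of the (methoxycarbonyl)methyl member, 2.07 Å, is longer than that bond at the transition state of the 1,3-dioxolan-2-yl member, 2.03 Å. Then over to the other end of the chain, where S1 meets C4: S1-C4 at the transition state of the (methoxycarbonyl)methyl member, 2.66 Å, is shorter than that bond at the transition state of the 1,3-dioxolan-2-yl member, 2.79 Å.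

Lengths are one measure, bond orders another. For the bond-order side, bond orders are Wiberg bond orders in the IAO basis, at B3LYP-D3(BJ)/def2-SVP. How far have the two new bonds come on average? The mean share of their change in bond order that the two forming bonds have made at the transition state of the 1,3-dioxolan-2-yl member, 28%, and that at the transition state of the (methoxycarbonyl)methyl member, 31%, are about the same. On where the saddle point sits, the transition state is early in both members. Within the (methoxycarbonyl)methyl member, which of the two is further along? At the transition state of the (methoxycarbonyl)methyl member, S1-C4 and C6-N2 are about equally far along. And how evenly do the bonds change across the pair? The synchronicity at the transition state of the 1,3-dioxolan-2-yl member, 0.91, is smaller than that at the transition state of the (methoxycarbonyl)methyl member, 0.97.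

Where the step ends, the reaction energy in electronic energy between the separate, relaxed molecules of the two sides at ωB97M-V/def2-TZVP//B3LYP-D3(BJ)/def2-SVP in the gas phase for the 1,3-dioxolan-2-yl member, -44.0 kcal/mol, and that for the (methoxycarbonyl)methyl member, -44.7 kcal/mol, are about the same.

Does the S1-C4 distance at the transition state go along with the barrier in this pair?

In this pair the lower barrier in electronic energy above the separated molecules at ωB97M-V/def2-TZVP//B3LYP-D3(BJ)/def2-SVP in the gas phase goes with the shorter S1-C4 distance at the transition state.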